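First thought on seeing `C1C[NH+:11](CC1)[C@@:1]([C@@H](OC)[C@@H]1CCc2c1ccc(OCCc1nc(oc1C)-c1ccccc1)c2)(OCC(F)(F)F)[O-:8].[c:2]1(cccc[nH:4]1)=[O:6]>>c12CC[C@H](c1ccc(OCCc1c(C)oc(-c3ccccc3)n1)c2)[C@H](OC)[C@:1](OCC(F)(F)F)([OH:8])[N:11]1CCCC1.c1cc[c:2]([OH:6])[n:4]c1`: the forecaster reasoned that the pyridone should work as a two-ended shuttle.

In kind, the step is a proton relay through 2-pyridone that turns a zwitterionic tetrahedral adduct into the neutral form.

Read the drawing carefully. In the substrate, C1 carries four groups: O8 with a formal negative charge, the trifluoroethoxy oxygen, N11 and the methoxy-bearing carbon. N11 sits in a five-membered ring, carries H11 and has a formal positive charge. The rest of the substrate holds none of the bonds that change. In the pyridone, N4 carries H4 and C2 carries O6 as a carbonyl. Two bonds form, O8-H4 and H11-O6. Two bonds break, N11-H11 and N4-H4. O6-C2 turns into a single bond. In the products, O8 and O6 each carry a hydrogen, and the formal charges on O8 and N11 are gone.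

The forecaster reasoned that charges kept apart on atoms bonded to the same carbon should be very costly. It reasoned that O8 should be a very strong base and that N11 should be a strong acid. The forecaster judged that the pyridone would pay only a small tautomer penalty. It concluded that the barrier should be about the price of reorganising the tight ring of contacts.

The forecaster expected uneven proton transfer at the transition state. The alkoxide should be the strongest driving partner, so H4 should be largely delivered to O8 there. The charge developing on O6 should then pull H11 from N11, and H11 should have moved only partway. The forecaster expected the distance from O8 to H4 to be only modestly stretched beyond a normal hydroxyl bond. It expected the distance from H11 to O6 to be long at the saddle point.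

The neural network potential OrbMol v2 provided energies and coordinates.

Convention for every energy here: counting starts at the starting minimum, with gas-phase electronic energy, unless noted; at the start of the path the molecules form a single complex.

How high is the saddle point? The climb comes out as a barrier of 4.8 kcal/mol. The blind guess of 3.0 kcal/mol for the barrier lay 1.8 kcal/mol too low. The path started from a single starting conformer.

One note for all bond comparisons: bond orders are Wiberg's, computed with GFN2-xTB. Next question: how far has each bond changed at the saddle point?

Take the breaking bonds to begin with. In the reactants they show N11-H11 measuring 1.04 Å at the reactant end of the path and N4-H4 measuring 1.05 Å in the path's first minimum. N11-H11 at the saddle point, 1.08 Å, is shorter than N4-H4, 1.36 Å. The same picture gives a bond order of 0.72 for N11-H11 in the transition state and a bond order of 0.36 for N4-H4. The forming bonds show a bond order of 0.51 for O8-H4 and a bond order of 0.17 for H11-O6. Two bonds between heavy atoms belong here as well, with a bond order of 1.12 for C1-O8 and a bond order of 1.38 for O6-C2.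

Now the two forming bonds by length. In the product O8 carries a hydroxyl hydrogen, with O8-H4 measuring 0.99 Å at the end of the path. At the saddle point the calculation shows O8-H4 at 1.15 Å at the saddle. The guess of 1.15 Å for O8-H4 proved right to the printed digit.

Turning to O6, the hydroxyl of the other product has H11-O6 of length 1.01 Å at the path's end. The saddle point has H11-O6 measuring 1.52 Å at the saddle. The forecast of 1.40 Å for H11-O6 was 0.12 Å too short. The potential was built to copy ωB97M-V in def2-TZVPD. The energy of the saddle point was lowered by three tenths of a kcal/mol, a shift fitted to DFT on like steps.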